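`CO[B:7](OC)[CH2:1]/[CH:9]=[CH:4]/Cl.C[CH:3]=[O:2]`

Let me walk round the ring. The atoms in which the bonds change are B7, C1, C9, C4, C3 and O2, a ring of six atoms at the transition state, and its shape in the calculation is a boat. The two molecules are `CO[B:7](OC)[CH2:1]/[CH:9]=[CH:4]/Cl` and `C[CH:3]=[O:2]`. The outcome is `CO[B:7](OC)[O:2][C@@H:3](C)[C@H:4](Cl)[CH:9]=[CH2:1]`.

I read the changes off the drawings. C4-C3 forms. B7-O2 forms. C1-B7 breaks. C9-C1 rises to a double bond. C4-C9 drops to a single bond. O2-C3 drops to a single bond. C4 carries the chlorine, C3 carries the methyl group, and boron keeps its two methoxy groups throughout. That is the whole bookkeeping.

Now my questions. Where do the atoms stand at the start of the stretch in which the bonds change? Where on that stretch is the transition state? How high is it? Does boron take up O2 and give up C1 in one motion, or one after the other?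

I need conventions before I look at anything. For what follows, the bond orders are of Wiberg's kind, in the IAO basis and the charges are IAO charges. Also, unless something else is named, an energy here is an electronic energy at B3LYP-D3(BJ)/def2-SVP in the gas phase, and a barrier is counted from the complex of the two partners.

I start at the reactant end. There I look at three contacts: the gap from C4 to C3, the gap from boron to oxygen, and the bond from boron to C1. In the calculation, at 1% of the stretch of the path in which the bonds change the electronic energy at B3LYP-D3(BJ)/def2-SVP in the gas phase is 6.5 kcal/mol above the complex of the two partners, with C4-C3 at 2.90 Å (bond order 0.01), B7-O2 at 2.22 Å (0.15), C1-B7 at 1.63 Å (0.90).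

Next I move toward the middle of the stretch. I keep my eye on the same three contacts and on the energy. The computed path says that at 51% of that stretch the energy is 17.7 kcal/mol, with C4-C3 at 2.31 Å (bond order 0.25), B7-O2 at 1.58 Å (0.66), C1-B7 at 1.77 Å (0.67).

That point sits close to the top. Where exactly is the top? The answer is that the transition state lies at 55% of the stretch of the path in which the bonds change. I note its character as well: judged by how far the bond changes have come, the transition state is central.

How high, then? The path's own summit is a barrier of 18.0 kcal/mol in electronic energy above the complex of the two partners at B3LYP-D3(BJ)/def2-SVP in the gas phase. A single-point energy on the same geometry gives a barrier of 21.6 kcal/mol in electronic energy above the complex of the two partners at ωB97M-V/def2-TZVP//B3LYP-D3(BJ)/def2-SVP in the gas phase.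

One question is left, the one about boron. It has to take on O2 and let go of C1. Both events involve the same atom. Which of them comes sooner on the path? I settle it with the bond orders followed along the path: along the path B7-O2 changes before C1-B7.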